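`O=c1o[c:6](-c2ccccc2)[cH:2][cH:5][cH:7]1.CS[C:9]#[CH:3]>>CS[C:9]1=[CH:3][C@H:7]2C(=O)O[C@:6]1(c1ccccc1)[CH:2]=[CH:5]2`

`O=c1o[c:6](C(F)(F)F)[cH:2][cH:5][cH:7]1.CS[C:9]#[CH:3]>>CS[C:9]1=[CH:3][C@@H:7]2C(=O)O[C@@:6]1(C(F)(F)F)[CH:2]=[CH:5]2`

As drawn, from left to right, either reaction is a Diels-Alder reaction of a 2-pyrone with an alkyne.

Both the phenyl member and the trifluoromethyl member use the same alkyne, a terminal alkyne with a methylthio group on C9 and a hydrogen on C3. Both also use a pyrone, a six-membered unsaturated lactone ring made of five carbons and one oxygen. The four ring carbons C6, C2, C5 and C7 make up the diene; the ring oxygen is bonded to C6, and the carbonyl carbon is bonded to C7. Two bonds form in each reaction: C7-C3 and C6-C9. No bond breaks as drawn, and the lactone link between C6 and C7 stays intact. Within the ring, C2-C6 drops to a single bond, C7-C5 drops to a single bond, and C5-C2 rises to a double bond. In the alkyne, C3-C9 goes from a triple to a double bond. The one group that differs stands on C6: a phenyl group in the phenyl member and a trifluoromethyl group in the trifluoromethyl member. It therefore sits directly on an atom that gains a bond. Each product is a bridged bicyclic lactone with C6 and C7 as bridgeheads. Three bridges of two atoms link them: C2 and C5; C9 and C3; and the ring oxygen with the carbonyl carbon.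

Both media use one set of geometries, optimised in the gas phase; every barrier below is an electronic energy at B3LYP-D3(BJ)/def2-SVP; the two barriers have the same kind of zero: the separated molecules; which barrier is the lower is said only for gaps over 1.0 kcal/mol.

The phenyl member's barrier stands at 15.8 kcal/mol and the trifluoromethyl member's at 17.5 kcal/mol in the gas phase; the phenyl member's is the lower by 1.7 kcal/mol.

In a conductor-like polarizable continuum model of toluene the barrier is 16.7 kcal/mol for the phenyl member and 18.2 kcal/mol for the trifluoromethyl member, a gap of 1.5 kcal/mol with the phenyl member as the lower.

The phenyl member's barrier moves by +0.9 kcal/mol from the gas phase to the conductor-like model of toluene, the trifluoromethyl member's by +0.7 kcal/mol: the gap (the trifluoromethyl member's barrier less the phenyl member's) goes from +1.7 kcal/mol to +1.5 kcal/mol and so moves by 0.2 kcal/mol.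

With 533 pairs of 315 reactions of this class counted, the same change of medium moves a barrier by 0.7 kcal/mol in the median and a pair's gap by 0.2 kcal/mol, sizes without sign; eight of ten gaps move by 0.5 kcal/mol or less; 344 of the pairs have a gap that is called in the gas phase: in the conductor-like model of toluene the order is kept in 320 of these, turned round in none and too close to call in 24; this pair is one of those counted.

Turning to a further pair of the class, carry the gap over from the gas phase to the conductor-like model of toluene unchanged and allow 0.5 kcal/mol, which covers eight cases of ten; a single barrier is another matter: its median move, 0.7 kcal/mol, is at least twice the gap's, 0.2 kcal/mol; these numbers are on the change of medium alone, not on how true the continuum model is.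

Worked on this pair: a move of 0.2 kcal/mol, within the allowance of 0.5 kcal/mol; the phenyl member has the lower barrier in the gas phase and in the conductor-like model of toluene alike: the order holds.

How often such an estimate holds was counted on some computed cases of the class; for further cases it may hold less often.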